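Question: for the hydrogen shift `N[C:5](N)=[CH:9][CH:4]=O>>N[CH:5](N)[CH:9]=[C:4]=O`, how much does the barrier move when the level of theory is changed while the geometries stay as they are?

The bonds change within a ring of four atoms at the saddle point: C5, C9, C4 and H4. In the reactant `N[C:5](N)=[CH:9][CH:4]=O`, H4 is the hydrogen of the aldehyde group and sits on C4. C4 is joined to C9, and C9 is joined by a double bond to C5, the carbon that bears the two amino groups. In the product `N[CH:5](N)[CH:9]=[C:4]=O`, the former H4 sits on C5. So C4-H4 breaks and C5-H4 forms. C5-C9 drops to a single bond, and C4-C9 rises to a double bond, which leaves C4 doubly bonded both to C9 and to its oxygen. The hydrogen passes across C9 from one of its neighbours to the other, and no atom outside the ring takes part in the transfer.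

The saddle point and the minima on both sides of it were optimised at one level, and every other level is a single point on those geometries. A word on conventions comes before any energy: the level is B3LYP-D3(BJ)/def2-SVP in the gas phase and the energies are given in electronic energy, unless something else is named; a barrier is counted from the minimum at the reactant end of the path.

Two things are open. Which way does each change of level move the barrier, and by how much? How high is the barrier at each level?

The shifts come before the barriers, starting with the level that keeps the basis set of the geometries. The calculation gives that going from B3LYP-D3(BJ)/def2-SVP to B3LYP/def2-SVP//B3LYP-D3(BJ)/def2-SVP, in electronic energy in the gas phase, moves the barrier, counted from the minimum at the reactant end of the path, by 0.6 kcal/mol, which counts as about the same. For the remaining level the calculation gives that going from B3LYP-D3(BJ)/def2-SVP to M06-2X/def2-TZVP//B3LYP-D3(BJ)/def2-SVP, in electronic energy in the gas phase, raises the barrier, counted from the minimum at the reactant end of the path, by 3.0 kcal/mol.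

Now the barriers themselves, in the same order of levels. According to the calculation, on the geometries optimised at B3LYP-D3(BJ)/def2-SVP, the saddle point's and those of the minima on both sides, the barrier in electronic energy above the minimum at the reactant end of the path in the gas phase comes to 56.9 kcal/mol at B3LYP-D3(BJ)/def2-SVP, 57.5 kcal/mol at B3LYP/def2-SVP and 59.9 kcal/mol at M06-2X/def2-TZVP.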